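What stays the same on both sides of your step is the whole bonding pattern: each atom keeps its neighbours, and that holds for both amides you asked about. Take `CC1(C)Cc2c(C(N)=O)[c:3]([NH:2][C:4](=[O:5])[C@H:6](O)C(C)(C)C)[s:7]c2C(C)(C)O1`, molecule A, and `C[CH2:10][C:11]([NH:8][c:13]1ccccc1-c1nc(Nc2cc[nH]n2)c2ccccc2n1)=[O:9]`, molecule B.

The step, each time, is a turn around the bond from carbon to nitrogen in an N-aryl amide. At the moving part the two drawings carry the same unit: a carbonyl carbon bonded to an oxygen and to a nitrogen, and that nitrogen holds a hydrogen and an aromatic ring carbon. Both geometries and energies were produced by OrbMol v2, a neural network potential. The two part at the neighbours of that unit. In molecule A, C4 bears C6, a carbon carrying a hydroxyl group and a tertiary butyl group, and N2 sits on C3 of a thiophene ring, with S7 bonded to C3. In molecule B, C11 bears C10 of an ethyl group, and N8 sits on C13 of a benzene ring whose neighbouring carbon carries a quinazoline.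

Start with molecule A. C3 and H2 of molecule A trade places: C3 is on the side of O5 in the form it leaves, H2 in the form it reaches. The torsion O5-C4-N2-C3 of molecule A moves from about 0° through -69° at the transition state to about -175°. In the form it leaves the dihedral angle O5-C4-N2-H2 of molecule A is about -175°, at the saddle point 72°, in the form it reaches about 20°. At the saddle point both groups on N2 of molecule A lean toward O5, one on each face of the carbonyl plane. C4-N2 of molecule A goes from 1.35 Å in the form it leaves to 1.43 Å in the transition structure and to 1.37 Å in the form it reaches. C4-O5 of molecule A reads 1.20 Å in the transition state, against 1.22 Å in the form it leaves and 1.22 Å in the form it reaches. The total of the bond angles around N2 of molecule A goes from 360° in the form it leaves to about 350° in the transition state and to 358° in the form it reaches. The group joined through C3-N2 of molecule A turns as well, and in the form it leaves the tilt about C3-N2, counted from flat, of molecule A is about 5°, at the transition state about 30°, in the form it reaches about 40°.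

Values are gas-phase electronic energy, measured from the starting form. The step costs a barrier of 20.4 kcal/mol for molecule A. A single starting conformer stands behind each barrier. Counted from the start, the final form of molecule A is 9.1 kcal/mol higher, which leaves 11.3 kcal/mol for the reverse step of molecule A.

Now read the second drawing the same way. The side of O9 of molecule B is held by C13 in the form it leaves and by H8 in the form it reaches. In the form it leaves C11-N8 of molecule B is 1.37 Å, at the transition state 1.44 Å, in the form it reaches 1.37 Å. The group joined through C10-C11 of molecule B turns as well, and a turn about N8-C13 of molecule B comes with the motion. The energy reading opens with a climb of 15.2 kcal/mol to the saddle point for molecule B. Counted from the start, the final form of molecule B is 4.5 kcal/mol higher.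

Molecule B passes over a barrier 5.2 kcal/mol lower than that of molecule A. Set the drawings side by side and you see a thiophene on one nitrogen and a benzene on the other, a hydroxyl-bearing carbon on one carbonyl and an ethyl group on the other. The molecules differ in more than the groups beside the axis. In molecule A those distant parts include the oxygen-containing ring fused to the thiophene and the primary amide, and in molecule B the quinazoline with its pyrazole-bearing amino group. The potential aims to copy ωB97M-V/def2-TZVPD. Read each number with its own drawing beside it. A single saddle point was located in each molecule, and others may exist.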